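`O=c1o[cH:6][cH:5][c:8](-c2ccccc2)[cH:9]1.FC(F)(F)[C:2]#[CH:7]`

Look first at what sits on the atoms that will react. The pyrone is the same in all five members: `O=c1o[cH:6][cH:5][c:8](-c2ccccc2)[cH:9]1`. C6 carries one hydrogen and is bonded to the ring oxygen. C9 also carries one hydrogen, and it stands between the lactone carbonyl carbon and C8, the carbon with the phenyl group. C5 lies between C6 and C8. Nothing on the pyrone changes from member to member, and the phenyl group stays on C8 throughout.

The partner is an alkyne with the same labels in all five: C7 is the end that bears hydrogen, and C2 is the carbon that bears the group that varies. The trifluoromethyl case is `FC(F)(F)[C:2]#[CH:7]`, followed by `C#COC` for methoxy, `C#CCO` for hydroxymethyl, `C#C` for hydrogen and `C#CCl` for chloro.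

Drawn out for the trifluoromethyl member, the reaction is `O=c1o[cH:6][cH:5][c:8](-c2ccccc2)[cH:9]1.FC(F)(F)[C:2]#[CH:7]>>O=C1O[C@H:6]2[CH:5]=[C:8](c3ccccc3)[C@@H:9]1[CH:7]=[C:2]2C(F)(F)F`. Two bonds form: C9-C7 and C6-C2. The two alkyne carbons link C6 and C9 across the pyrone ring, and the lactone stays in the product as a bridge. C6 and C9 become the two bridgehead carbons. C8-C5 rises to a double bond. C9-C8 drops to a single bond, and C5-C6 drops to a single bond too, while C2-C7 drops from a triple to a double bond. In the product the varied group stays on C2, next to C6 and its ring oxygen, while C7 keeps its hydrogen and sits next to C9.

What differs sits directly on a reacting carbon, C2. The members sort by the atom attached there. Trifluoromethyl and hydroxymethyl attach through carbon, methoxy through oxygen and chloro through chlorine, and in the hydrogen member C2 carries plain hydrogen. The hydroxymethyl group holds its oxygen one carbon away from C2, and the trifluoromethyl group holds its three fluorines one carbon away as well, whereas the methoxy oxygen is bonded straight to C2.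

From the structures one would expect the pyrone to accept alkynes of both kinds. The forecaster reasoned that the lactone would lower the vacant orbital of the pyrone and welcome electron-rich alkynes. The forecaster reasoned that the phenyl-bearing part would keep the filled orbital high enough for electron-poor alkynes to profit as well. The forecaster thought that the hydrogen member would enjoy neither kind of polarization and would stand highest. The hydroxymethyl group should perturb the alkyne only weakly through its saturated carbon, and it should stand just below the hydrogen member. Chlorine should both lower the vacant orbital of the alkyne and donate lone-pair density into the triple bond, which should give a clear drop. The trifluoromethyl group was thought to lower that orbital strongly and give a larger drop than chlorine. The forecaster argued that the methoxy group would be the strongest donor and that it would push up the filled orbital of the alkyne. That push would make the interaction with the low vacant orbital of the lactone diene the main channel. The forecaster expected that the barriers would rise from the methoxy member through the trifluoromethyl, chloro and hydroxymethyl members to the hydrogen member.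

To put numbers on the question, energies are given in electronic energy at ωB97M-V/def2-TZVP//B3LYP-D3(BJ)/def2-SVP in the gas phase, unless something else is named, and a barrier is counted from the separated molecules. The blind forecast that the barriers would rise in the order the methoxy member, the trifluoromethyl member, the chloro member, the hydroxymethyl member and the hydrogen member does not hold: in rising order of the barrier in electronic energy above the separated molecules at ωB97M-V/def2-TZVP//B3LYP-D3(BJ)/def2-SVP in the gas phase: the trifluoromethyl member, 18.8 kcal/mol; the hydroxymethyl member, 21.4 kcal/mol, and the methoxy member, 21.8 kcal/mol, about the same; the hydrogen member, 23.1 kcal/mol, and the chloro member, 23.4 kcal/mol, about the same. Across the series the calculation gives a range of 4.6 kcal/mol between the lowest and the highest value of the barrier in electronic energy above the separated molecules at ωB97M-V/def2-TZVP//B3LYP-D3(BJ)/def2-SVP in the gas phase in the series. A second set of barriers in the calculation spans a range of 4.9 kcal/mol between the lowest and the highest value of the barrier in electronic energy above the separated molecules at B3LYP-D3(BJ)/def2-SVP in the gas phase in the series.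

Next comes the overall energy change from the separate molecules to the bridged product. In rising order of the reaction energy in electronic energy between the separate, relaxed molecules of the two sides at ωB97M-V/def2-TZVP//B3LYP-D3(BJ)/def2-SVP in the gas phase: the methoxy member, -49.7 kcal/mol; the trifluoromethyl member, -46.6 kcal/mol, and the chloro member, -45.9 kcal/mol, about the same; the hydroxymethyl member, -41.8 kcal/mol; the hydrogen member, -40.1 kcal/mol. Does the reaction energy go along with the barrier here? Among the five members, in five of the seven pairs that differ in both, the lower barrier in electronic energy above the separated molecules at ωB97M-V/def2-TZVP//B3LYP-D3(BJ)/def2-SVP in the gas phase goes with the lower reaction energy between the separate, relaxed molecules of the two sides, in the other two with the higher: the two do not go one way together; in one further pair the barrier differs though the reaction energy does not.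

Now the transition states. By bond order is meant the Wiberg bond order in the IAO basis, by charge the IAO charge, at B3LYP-D3(BJ)/def2-SVP. The transition state is early in all five members.

Take the two new bonds one member at a time. C6-C2 at the transition state of the trifluoromethyl member, 2.26 Å, is longer than C9-C7, 2.22 Å. C9-C7 at the transition state of the hydroxymethyl member, 2.20 Å, is shorter than C6-C2, 2.25 Å, and at the transition state of the hydroxymethyl member, C9-C7 and C6-C2 are about equally far along. With oxygen attached to C2, C9-C7 at the transition state of the methoxy member, 2.30 Å, is longer than C6-C2, 2.20 Å, and C6-C2 and C9-C7 are about equally far along at the transition state of the methoxy member. C9-C7 at the transition state of the chloro member, 2.26 Å, and C6-C2, 2.25 Å, are about the same, and C9-C7 and C6-C2 are about equally far along at the transition state of the chloro member. C9-C7 at the transition state of the hydrogen member, 2.23 Å, and C6-C2, 2.22 Å, are about the same, and at the transition state of the hydrogen member, C6-C2 and C9-C7 are about equally far along.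

And the charge on C2, the carbon that carries the group? In rising order of the charge on C2 at the transition state: the hydrogen member, -0.20 e; the chloro member, -0.12 e, and the trifluoromethyl member, -0.12 e, about the same; the hydroxymethyl member, -0.07 e; the methoxy member, 0.14 e. Does that charge go along with the barrier? Among the five members, in five of the seven pairs that differ in both, the lower barrier in electronic energy above the separated molecules at ωB97M-V/def2-TZVP//B3LYP-D3(BJ)/def2-SVP in the gas phase goes with the more positive charge on C2 at the transition state, in the other two with the more negative: the two do not go one way together; in one further pair the barrier differs though that charge does not.

Now C7, the alkyne carbon that bears hydrogen. The optimised structures have C7 with a charge of -0.15 e at the transition state of the trifluoromethyl member, C7 with a charge of -0.18 e at the transition state of the hydrogen member and C7 with a charge of -0.20 e at the transition state of the hydroxymethyl member. Beside them stand C7 with a charge of -0.21 e at the transition state of the chloro member and C7 with a charge of -0.31 e at the transition state of the methoxy member. Does the charge on C7 go along with the barrier? Among the five members, in four of the six pairs that differ in both, the lower barrier in electronic energy above the separated molecules at ωB97M-V/def2-TZVP//B3LYP-D3(BJ)/def2-SVP in the gas phase goes with the less negative charge on C7 at the transition state, in the other two with the more negative: the two do not go one way together; in two further pairs the barrier differs though that charge does not.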